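`FC(F)(F)c1ccc[nH:6][c:7]1=[O:4].[OH2:9]`

I have to make H6-O9 and O4-H9 and break H6-N6 and O9-H9 in `FC(F)(F)c1ccc[nH:6][c:7]1=[O:4].[OH2:9]>>FC(F)(F)c1ccc[n:6][c:7]1[OH:4].[OH2:9]`. That is two bonds formed and two broken. The step drawn here, read from left to right, is a tautomerisation by a 1,3-proton shift over one relay molecule.

Now I read the left side. The ring has six atoms. Its one nitrogen is N6, and N6 carries H6. Next to N6 stands C7, and C7 carries O4. The trifluoromethyl group stands on the ring carbon on the other side of C7. The second molecule is water, with O9 bonded to H9 and to another hydrogen that stays on it. So O9 receives H6 and hands H9 to O4. The drawing shows C7-O4 as a double bond on the left and a single bond on the right, so C7-O4 drops to a single bond. The water on the right is again water, with H6 in place of H9.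

I have one saddle point and four questions. How high does it lie? From which starting point do I count? What happens to the height when the method changes on fixed structures? Where does the path end?

I settle the convention now. Energies are given in electronic energy at ωB97M-V/def2-TZVP//B3LYP-D3(BJ)/ma-def2-SVP (with p functions on hydrogen) in a conductor-like polarizable continuum model of water, unless something else is named, and a barrier is counted from the separated molecules; the geometries were optimised in that medium too.

I start with the two molecules apart. The saddle point has a barrier above the separated molecules, in electronic energy at ωB97M-V/def2-TZVP//B3LYP-D3(BJ)/ma-def2-SVP (with p functions on hydrogen) in a conductor-like polarizable continuum model of water that comes to 11.7 kcal/mol.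

Now I keep the saddle point and move my zero to the complex. The step has a barrier above the complex of the two partners, in electronic energy at ωB97M-V/def2-TZVP//B3LYP-D3(BJ)/ma-def2-SVP (with p functions on hydrogen) in a conductor-like polarizable continuum model of water that comes to 17.1 kcal/mol.

How far apart do the two zeros lie on the method of the geometries? Counted from the complex of the two partners the barrier in electronic energy at B3LYP-D3(BJ)/ma-def2-SVP (with p functions on hydrogen) in a conductor-like polarizable continuum model of water is 5.7 kcal/mol higher than counted from the separated molecules. One caution: in a basis of this size each partner borrows the other's basis functions once the two are close, which lowers the complex and the transition state by a few kcal/mol against the separated molecules (basis-set superposition).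

Next I hold the structures still and swap only the method. What does each method give? One set of structures, the saddle point and the minima on both sides as optimised at B3LYP-D3(BJ)/ma-def2-SVP (with p functions on hydrogen), gives a barrier in electronic energy above the separated molecules in a conductor-like polarizable continuum model of water of 10.5 kcal/mol at B3LYP-D3(BJ)/ma-def2-SVP (with p functions on hydrogen), 11.2 kcal/mol at B3LYP-D3(BJ)/def2-TZVP, 10.2 kcal/mol at M06-2X/def2-TZVP, 13.8 kcal/mol at ωB97X-D/def2-TZVP and 11.7 kcal/mol at ωB97M-V/def2-TZVP.

That leaves the end of the path. At the right end the former H9 sits on O4 and the former H6 sits on O9. The step has a reaction energy of 6.2 kcal/mol between the minima at the two ends of the path, in electronic energy at B3LYP-D3(BJ)/ma-def2-SVP (with p functions on hydrogen) in a conductor-like polarizable continuum model of water. The path has a reaction energy of 4.5 kcal/mol between the minima at the two ends of the path, in electronic energy at ωB97M-V/def2-TZVP//B3LYP-D3(BJ)/ma-def2-SVP (with p functions on hydrogen) in a conductor-like polarizable continuum model of water.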